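In `O=[c:6]1[o:2][c:3](-c2ccccc2)[n:5][n:1]1-c1ccc(Br)cc1`, N1 carries a phenyl ring with a bromine para to the nitrogen, and C3 carries a plain phenyl group. These two groups are the only substituents on the ring apart from the carbonyl oxygen. The ring has five atoms, in the order N1, N5, C3, O2, C6. C6 is the carbonyl carbon, with its own oxygen outside the ring, and it is joined to N1 on one side and to the ring oxygen O2 on the other. C3 has three neighbours: O2, N5 and the phenyl carbon. N5 bears no group at all and lies between the two substituted atoms, C3 and N1. Neither aromatic group stands on C6 or O2. The starting molecule carries no formal charge.

In this step the ring comes apart at two places: C3-O2 breaks and N1-C6 breaks. C6 leaves with both of its oxygens, C6-O2 rises to a double bond, and the small fragment is carbon dioxide, `O=[C:6]=[O:2]`. The other fragment, `Brc1ccc([N-:1][N+:5]#[C:3]c2ccccc2)cc1`, is an open chain in which C3 and N5 are joined by a triple bond, N5 bears a positive charge and N1 a negative one.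

We have computed 33 reactions of this reaction's class ourselves and counted them into a card (a summary in numbers, counted over reactions of one class); as drawn, each of them is a loss of carbon dioxide from a 1,3,4-oxadiazol-2(3H)-one to a nitrile imine; all of them start from a 1,3,4-oxadiazol-2(3H)-one with a methyl, phenyl or pentafluorophenyl group at position 5 and a carbon-bound group on the nitrogen at position 3. The level is ωB97M-V/def2-TZVP//B3LYP-D3(BJ)/def2-SVP in the gas phase, the energies are electronic, and a barrier counts from the minimum at the reactant end of the path. The barriers on the card centre on a median of 59.2 kcal/mol and, for eight of ten, stay between 57.3 kcal/mol and 60.1 kcal/mol. Tried on its own members, each left out in turn, the median of the others misses the calculated barrier by 0.9 kcal/mol on the mean; 88% of these estimates lie within two kcal/mol. Without this reaction in the count the card's median, its estimate, is 59.1 kcal/mol. 60.0 kcal/mol is the barrier from this reaction's own calculation. Against the card's middle eight tenths this barrier lies at the span's upper edge, within 0.1 kcal/mol of that end. By 0.9 kcal/mol the estimate is too low: a miss about as large as the card's mean error, 0.9 kcal/mol. At the saddle point, the card has C3-O2 between 2.27 Å and 2.46 Å in eight of ten reactions and estimates 2.30 Å; calculated: 2.30 Å; the card has N1-C6 between 1.66 Å and 1.78 Å in eight of ten reactions and estimates 1.76 Å; calculated: 1.77 Å.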